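Start with the drawing, and look at what stands around the reacting atoms: `C/[N:8]=[CH:2]/[CH:5]=[CH:9]\[O:6][C:4](=O)c1ccc(C(F)(F)F)cc1>>C[N:8](/[CH:2]=[CH:5]\[CH:9]=[O:6])[C:4](=O)c1ccc(C(F)(F)F)cc1`. As drawn, from left to right, this step is a 1,5-shift of an acyl group from oxygen to nitrogen.

What sits on the reacting atoms on the left? N8 carries a methyl group and a double bond to C2. C4 is the carbonyl carbon of an ester: it bears a doubly bonded oxygen, a phenyl ring with a trifluoromethyl group in the para position, and a single bond to O6. O6 stands on C9, and the reactant is an enol ester. What lies between O6 and N8? A chain of three carbons, C9, C5 and C2, each with one hydrogen. The double bond between C5 and C9 is drawn with C2 and O6 cis across it.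

Now take the bonds one at a time. N8-C4 forms and O6-C4 breaks: C4 passes from O6 to N8, and it takes its carbonyl oxygen and its aryl ring with it. What happens along the chain? N8-C2 drops to a single bond, C2-C5 rises to a double bond, C5-C9 drops to a single bond, and C9-O6 rises to a double bond.

What do you have on the right? N8 carries three carbons, namely the methyl carbon, C2 and C4, and it is the nitrogen of an amide. O6 is the oxygen of an aldehyde at C9. The double bond between C2 and C5 is drawn with N8 and C9 cis across it.

As its zero a barrier has the reactant at its lowest located minimum; nothing was optimised in a solvent model: the gas-phase geometries are kept, and the energy in such a model is computed on them as they are; one level serves throughout, B3LYP-D3(BJ)/def2-SVP, and the energies are electronic. For this step the calculation gives a barrier of 11.8 kcal/mol in the gas phase and of 9.3 kcal/mol in a conductor-like polarizable continuum model of acetonitrile: a change of -2.5 kcal/mol. In the class as counted, 155 steps, this change of medium moves the barrier by -1.8 kcal/mol in the median; -2.9 kcal/mol to -0.5 kcal/mol covers eight of ten steps; this step is one of the counted; it lies within that span. Turning to a further step of this class, the barrier in the conductor-like model of acetonitrile is estimated as the one in the gas phase less 1.8 kcal/mol, in most cases within 1.3 kcal/mol (so far does the span reach from its median); the margin is on the shift alone, not on how true the continuum model is; with 1.3 kcal/mol of margin on 1.8 kcal/mol, eight cases of ten share the sign of the shift, while its size runs from -2.9 kcal/mol to -0.5 kcal/mol. Worked through for this step, 11.8 kcal/mol less 1.8 kcal/mol equals 10.0 kcal/mol, beside 9.3 kcal/mol computed in the conductor-like model of acetonitrile; the gap, 0.7 kcal/mol, lies inside the margin; without the 1.8 kcal/mol of the rule the gap is 2.5 kcal/mol.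

How often such an estimate holds was counted on some computed cases of the class; for further cases it may hold less often.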